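`[H]/N=[CH:3]/[CH2:7][CH:8]=[O:6]`

Let us begin with the ring in which the bonds change: at the saddle point the reacting atoms C3, O6, C8 and C7 form a ring of four atoms. We put the step on the board as drawn, `[H]/N=[CH:3]/[CH2:7][CH:8]=[O:6]>>[H]/N=[CH:3]/[O:6][CH:8]=[CH2:7]`.

Now we read the two sides slowly. On the left, C3 carries a double bond to nitrogen and a single bond to C7. C7 is a methylene carbon joined to C8, and C8 carries a double bond to O6. On the right, C3 keeps its double bond to nitrogen but is joined to O6, and C8 sits between O6 and C7. We can name each change from the drawing alone. C3-O6 forms. C7-C3 breaks. C7-C8 rises to a double bond, and C8-O6 drops to a single bond. That makes one bond formed, one broken, and two that change their order.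

We work with one set of structures. The saddle point and the minima on both sides come from an optimisation at B3LYP-D3(BJ)/def2-SVP in the gas phase, and every other level is a single point on those structures. What does the dispersion term do to the barrier? How far does the number differ from level to level? And how high is the barrier itself?

Unless something else is named, an energy here is an electronic energy at B3LYP-D3(BJ)/def2-SVP in the gas phase, and a barrier is counted from the minimum at the reactant end of the path. We take the dispersion term to begin with, and in the calculation, at B3LYP-D3(BJ)/def2-SVP, in electronic energy, the D3(BJ) dispersion term moves the barrier, counted from the minimum at the reactant end of the path, by 0.3 kcal/mol, which counts as about the same. We then write a different level on the board, and in electronic energy in the gas phase, the change from B3LYP-D3(BJ)/def2-SVP to M06-2X/def2-TZVP//B3LYP-D3(BJ)/def2-SVP raises the barrier, counted from the minimum at the reactant end of the path, by 2.3 kcal/mol. We change the level once again, and in electronic energy in the gas phase, the change from B3LYP-D3(BJ)/def2-SVP to ωB97M-V/def2-TZVP//B3LYP-D3(BJ)/def2-SVP raises the barrier, counted from the minimum at the reactant end of the path, by 1.7 kcal/mol.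

With the shifts on the board, we can turn to the barriers themselves, in the same order: keeping the structures of the saddle point and of the minima on both sides as B3LYP-D3(BJ)/def2-SVP gave them, the barrier in electronic energy above the minimum at the reactant end of the path in the gas phase is 69.4 kcal/mol at B3LYP-D3(BJ)/def2-SVP, 69.7 kcal/mol at B3LYP/def2-SVP, 71.7 kcal/mol at M06-2X/def2-TZVP and 71.1 kcal/mol at ωB97M-V/def2-TZVP.

Now the other end of the path. What separates the minimum on the right from the minimum on the left? Here the calculation gives a reaction energy of 10.1 kcal/mol in electronic energy between the minima at the two ends of the path at B3LYP-D3(BJ)/def2-SVP in the gas phase. Beside it we write a reaction energy of 9.8 kcal/mol in electronic energy between the minima at the two ends of the path at B3LYP/def2-SVP//B3LYP-D3(BJ)/def2-SVP in the gas phase. The next entry on the board is a reaction energy of 8.3 kcal/mol in electronic energy between the minima at the two ends of the path at M06-2X/def2-TZVP//B3LYP-D3(BJ)/def2-SVP in the gas phase. The final entry is a reaction energy of 10.6 kcal/mol in electronic energy between the minima at the two ends of the path at ωB97M-V/def2-TZVP//B3LYP-D3(BJ)/def2-SVP in the gas phase.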